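Bonds to be made and broken in `C[c:4]1[cH:6][cH:7]c(=O)o[cH:3]1.CS[C:1]#[C:5]C>>CS[C:1]1=[C:5](C)[C@H:3]2OC(=O)[C@@H:7]1[CH:6]=[C:4]2C`: C7-C1 and C3-C5 form, and every other change is one of bond order between atoms already bonded. As drawn, from left to right, this step is a Diels-Alder reaction of a 2-pyrone with an alkyne.

The pyrone is a six-membered ring. Going round it from the ring oxygen, the atoms are C3, C4, C6, C7 and the carbonyl carbon, which closes back onto that oxygen. C3 carries a hydrogen and is bonded to the ring oxygen. C4 carries a methyl group. C6 and C7 each carry a hydrogen, and C7 is bonded to the carbonyl carbon. Written with localised bonds, the ring has double bonds at C3-C4 and C7-C6, with a single bond at C6-C4 between them.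

The alkyne has its triple bond at C1-C5. C1 carries a methylthio group, joined through sulfur, and C5 carries a methyl group. The two alkyne ends differ, so the drawn pairing is a specific one: C1 bonds to C7, the ring carbon beside the carbonyl carbon, and C5 bonds to C3, the ring carbon beside the ring oxygen.

In the pyrone part, C6-C4 rises to a double bond, while C7-C6 and C4-C3 each drop to a single bond. C1-C5 drops from a triple bond to a double bond.

New in the product is a six-membered carbon ring made of C3, C4, C6, C7, C1 and C5, with C3 and C7 as bridgeheads, spanned by the ring oxygen and the carbonyl carbon as a two-atom bridge. C3 now bears its hydrogen, the oxygen, C4 and C5. C7 now bears its hydrogen, the carbonyl carbon, C6 and C1. Both are drawn as defined stereocentres.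

In this class two molecules meet at the saddle point; level, geometries and harmonic frequencies: B3LYP-D3(BJ)/def2-SVP; ideal gases, 298.15 K, 1 atm each; barriers count from the separated molecules. From electronic to Gibbs free energy a barrier adds three changes: zero-point energy, thermal enthalpy, and entropy times minus the temperature. A correction of +13.8 kcal/mol leads from 19.1 kcal/mol in electronic energy to 32.9 kcal/mol in free energy. The entropy term alone comes to +13.5 kcal/mol: at the saddle point two molecules move as one unit, and free motion has turned into vibration. Four in five of 157 counted reactions of the class show a correction from +12.4 kcal/mol to +14.8 kcal/mol, median +13.5 kcal/mol; here it lies inside that range. A margin of 1.3 kcal/mol around the electronic barrier plus 13.5 kcal/mol took in at least four in five of these reactions: keep it for a further reaction. Here: 32.6 kcal/mol by the sum, 32.9 kcal/mol by the calculation: 0.3 kcal/mol apart, inside the margin.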